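What is the barrier of the step below, and what lengths do its changing bonds have at the transition state?

The forecaster could see the structures, the bonds that change, the level and the medium; it could see no number of the calculation. The step as drawn is `C(C)(C[C@@H]([C@]([NH+:1]1CCCC1)([O-:10])OCC(F)(F)F)NC1=CC(=O)C=C(C1=O)C(C)(C)C)C.[nH:9]1[c:4](=[O:2])cccc1>>N([C@@H](CC(C)C)[C@]([N:1]1CCCC1)([OH:10])OCC(F)(F)F)C1C(=O)C(=CC(=O)C=1)C(C)(C)C.[OH:2][c:4]1cccc[n:9]1`. The drawing shows a proton relay through 2-pyridone which converts a zwitterionic tetrahedral adduct into the neutral one.

In the substrate, N1 carries H1 and a formal positive charge, O10 carries a formal negative charge, and both atoms sit on one carbon. In the pyridone, N9 carries H9, and C4 carries O2 by a double bond. Between the two sides, O10-H9 and H1-O2 form, N1-H1 and N9-H9 break, and O2-C4 becomes a single bond.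

The forecaster reasoned that the charge pair of the substrate should be poorly stabilised. It argued that neutralising this pair should release much energy and that the change of tautomer in the pyridone should cost less. It judged that both protons should lie pre-aligned and that the reactants would need to reorganise only slightly. The forecaster concluded that both factors should keep the barrier down.

The forecaster reasoned that O10 should be the strongest base present and that H9 should be fairly acidic, so H9 should move first. It thought that O2 should be a weak base toward H1 until the ring gained negative charge, so H1 should move second. It expected N9-H9 to be clearly stretched at the transition state. It expected H1-O2 to be long there, with H1 only beginning to leave N1.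

A neural network potential named OrbMol v2 supplied coordinates and energies. Energies are gas-phase free energy (298 K, 1 atm, Grimme's treatment of low modes), measured from the minimum on the reactant side, where nothing else is named; at the start of the path the molecules form a single complex.

The step comes with a reaction energy that comes to -1.8 kcal/mol from one end of the path to the other, where the products lie together as one complex. For the climb, the calculation yields a barrier of 1.7 kcal/mol. The blind guess of 3.0 kcal/mol for the barrier proved 1.3 kcal/mol too high. One initial conformer lies behind the barrier.

Now the bond that H9 leaves. The optimised structures have N9-H9 at 1.05 Å at the start of the path and an N9-H9 distance of 1.37 Å at the saddle. The guess of 1.30 Å for N9-H9 was 0.07 Å too short.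

On the other side of H9, the computed structures show O10-H9 of length 1.14 Å in the transition structure and an O10-H9 distance of 0.99 Å at the end of the path. Wiberg bond orders were computed with GFN2-xTB. Around H9 stand an N9-H9 bond order of 0.35 at the saddle and an O10-H9 bond order of 0.52. Around H1 stand an N1-H1 bond order of 0.69 and an H1-O2 bond order of 0.20. The ring bond to the oxygen comes out with an O2-C4 bond order of 1.38.

The bond that H1 leaves appears with an N1-H1 separation of 1.04 Å at the reactant end and an N1-H1 distance of 1.10 Å at the saddle point. N9-H9 in the transition structure, 1.37 Å, is longer than N1-H1, 1.10 Å.

The remaining bond is the one that H1 makes, with H1-O2 at 1.00 Å at the end of the path and an H1-O2 distance of 1.49 Å at the transition state. The guess of 1.45 Å for H1-O2 came out 0.04 Å too short. The potential mimics ωB97M-V in def2-TZVPD. To agree with DFT on steps of this kind, the energy of the saddle point was lowered by three tenths of a kcal/mol.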